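The forecaster thought at once of an allyl group that would migrate from nitrogen to carbon through a cyclic array. What can be read off the structures before any number is asked for? The reactant is `C=CCN(C)C(=C)CC(C)C`, and with its reacting atoms labelled it is `CC(C)C[C:3]([N:5](C)[CH2:1][CH:2]=[CH2:4])=[CH2:9]`. N5 carries a methyl group, the allyl chain that begins at C1, and the carbon C3. C3 carries the isobutyl group and is doubly bonded to the methylene end C9. In the product `CC(C)C/[C:3](=[N:5]\C)[CH2:9][CH2:4][CH:2]=[CH2:1]` the bond N5-C1 is lost and C9-C4 is a new bond. The reacting atoms C9, C3, N5, C1, C2 and C4 make a ring of six atoms at the transition state, and its shape is a boat.

How did the forecast go on from there? The forecaster reasoned that the lone pair on nitrogen would push electron density toward C9 and ease the making of the new bond. It reasoned that the bond from nitrogen to the allyl carbon would be loosened as well, so that both partial bonds should be long. The breaking bond was expected to be the shorter of the two partial bonds, because in the forecaster's view a bond to a heteroatom would lengthen readily. The forecaster argued that the methyl group on nitrogen and the isobutyl group on C3 would make the boat cost more than a chair. The forecaster judged that the bonds gained would be stronger than the bonds lost, so that the transition state should not come late. Its guess for the position was central.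

What has to be known before anything else? The geometry of the saddle point. For the new carbon-carbon bond the optimised structure has a C9-C4 distance of 2.17 Å at the transition state, on the way to a C9-C4 distance of 1.54 Å at the product end of the path. The blind forecast of 2.20 Å for C9-C4 at the transition state is 0.03 Å longer than the calculated value and counts as a hit. And the bond that is given up? It starts with an N5-C1 distance of 1.45 Å at the reactant end of the path and stands at the saddle point with an N5-C1 distance of 1.94 Å at the transition state. On this second length, the forecast of 2.05 Å for N5-C1 is 0.11 Å longer than the calculated value and counts as a hit.

Lengths alone do not tell how far a bond has changed, and a second measure is needed. A word on that measure: charges are IAO charges and bond orders are Wiberg bond orders in the IAO basis, at B3LYP-D3(BJ)/def2-SVP. By this measure C9-C4 has made 43% of its change in bond order at the transition state, and N5-C1 has made 50% of its change in bond order. The four other bonds of the ring can be asked the same thing. The calculation finds a C3-N5 bond order of 1.44 and a C1-C2 bond order of 1.39. Beside them stand a C9-C3 bond order of 1.40 and a C2-C4 bond order of 1.45. Over the two bonds that form and break, the two forming and breaking bonds have made 47% of their change in bond order on average. Where on the path does that place the saddle point? The blind forecast that the transition state would be central holds: this is a central transition state. As for the course of the path, the path has a single stage.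

What remains is the energy, and a convention has to be fixed before it means anything: barriers are counted from the reactant at its lowest located minimum; unless something else is named they are given in electronic energy, in the gas phase, at ωB97M-V/def2-TZVP//B3LYP-D3(BJ)/def2-SVP. Across the whole step comes a reaction energy in electronic energy between the separate, relaxed molecules of the two sides at ωB97M-V/def2-TZVP//B3LYP-D3(BJ)/def2-SVP in the gas phase that comes to -7.6 kcal/mol. How high is the boat saddle point? The climb comes out as a 44.4 kcal/mol barrier in electronic energy above the reactant at its lowest located minimum at ωB97M-V/def2-TZVP//B3LYP-D3(BJ)/def2-SVP in the gas phase. The blind forecast of 29.0 kcal/mol for the barrier in electronic energy above the reactant at its lowest located minimum at ωB97M-V/def2-TZVP//B3LYP-D3(BJ)/def2-SVP in the gas phase lies 15.4 kcal/mol under the calculated value.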